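Look at `C=[C:1]1C[CH:5]1[C:2](N)=[O:6]` and ask yourself what a forecaster who sees only the drawing would think first. The forecaster thought of a shift inside one molecule, in which the three-membered ring would open while the carbonyl oxygen would swing over to the carbon that is set free. You can read the bookkeeping off the drawing yourself. C1 carries the exocyclic methylene group and C5 carries the carboxamide group. C1-C5 breaks. C1-O6 forms. What comes out is `C=[C:1]1C[CH:5]=[C:2](N)[O:6]1`, a five-membered ring with O6 in it.

How did the reasoning go on from there? The forecaster reasoned that the stretching ring bond would be polarised. It reasoned that the C5 end would become enolate-like and that negative charge would spread to O6, the atom that should attack C1. The forecaster mistook the C1 end, which is in fact vinylic, for an allylic one, and so expected that whatever character develops there would be shared with the methylene carbon. Supposing on that mistaken premise that both ends were supported, the forecaster argued that the barrier should lie below that of a plain cyclopropane opening. It thought that the amino group would make the oxygen a better partner than a ketone oxygen would be. On the other side of the ledger, the forecaster judged that a sigma bond would have to be given up before the new carbon-oxygen bond could pay much back, and that no solvent would be there to help a dipolar arrangement.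

And the geometry? The forecaster expected the ring bond to be stretched a good way beyond its starting length. The oxygen contact should still be long, since the forecaster thought that bonds to oxygen would begin to form from larger separations and that the supposed allyl part would have turned only partly toward O6. The forecaster concluded that the transition state would be central.

Now to the calculation, geometry first. At the saddle point the reacting atoms form a ring of four atoms. Where does the breaking bond start? The optimised reactant has a C1-C5 distance of 1.48 Å at the reactant end of the path, and the saddle point shows a C1-C5 distance of 2.05 Å at the transition state. The forecast of 2.10 Å for C1-C5 came out 0.05 Å too long, which counts as a hit. What about the oxygen? The same structure has a C1-O6 distance of 2.11 Å, on the way to a C1-O6 distance of 1.39 Å at the product end of the path. On that contact, the blind forecast of 2.35 Å for C1-O6 at the transition state came out 0.24 Å too long.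

How far have the bonds come? A word on the measures before you hear them: the charges are IAO charges and the bond orders are of Wiberg's kind, in the IAO basis, at B3LYP-D3(BJ)/def2-SVP. By these measures C1-C5 has made 57% of its change in bond order at the transition state, and C1-O6 has made 27% of its change in bond order. Between the two, the two forming and breaking bonds have made 42% of their change in bond order on average. As for where the saddle point sits on the path, the blind forecast that the transition state would be central holds: the saddle point is central.

That leaves the height of the climb. You need the convention once: barriers are counted from the minimum at the reactant end of the path; unless something else is named they are given in electronic energy, in the gas phase, at M06-2X/def2-TZVP//B3LYP-D3(BJ)/def2-SVP. For the balance between the two ends, the computed value is a reaction energy in electronic energy between the minima at the two ends of the path at M06-2X/def2-TZVP//B3LYP-D3(BJ)/def2-SVP in the gas phase that comes to -3.9 kcal/mol. How high is the saddle point? The calculation finds a barrier in electronic energy above the minimum at the reactant end of the path at M06-2X/def2-TZVP//B3LYP-D3(BJ)/def2-SVP in the gas phase that comes to 60.0 kcal/mol. Set against this number, the blind forecast of 36.0 kcal/mol for the barrier in electronic energy above the minimum at the reactant end of the path at M06-2X/def2-TZVP//B3LYP-D3(BJ)/def2-SVP in the gas phase came out 24.0 kcal/mol too low.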